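Question: how does `CC(C=O)C(=O)CN` split into `CC=C=O` and `NCC=O` in one step, followed from the reactant end of the path to the product end?

Read from the labelled reaction `C[CH:9]([CH:3]=O)[C:7](=O)[CH2:1]N>>C[CH:9]=[C:7]=O.N[CH2:1][CH:3]=O`, one new bond is made and two are lost. C1-C3 forms. C9-C3 breaks. C1-C7 breaks. In the reactant C9 carries a methyl group, the aldehyde carbon C3 and the ketone carbon C7. C7 in turn holds the methylene carbon C1, and C1 bears the amino group. The chain C3, C9, C7, C1 is thus continuous as drawn, and the link between its two ends closes the circle. The reacting atoms form a ring of four atoms at the transition state. The aldehyde group leaves C9 and arrives on C1, which gives the amino aldehyde. What remains of C9 and C7 is the ketene, in which C9-C7 rises to a double bond.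

Three questions are open. How high is the barrier? Where on the path does the transition state lie? Do the two breaking bonds change together or one after the other?

Two conventions are needed for what comes next. For the energies, the level is B3LYP-D3(BJ)/def2-SVP in the gas phase and the energies are given in electronic energy, unless something else is named; a barrier is counted from the minimum at the reactant end of the path. For the bonds, by bond order is meant the Wiberg bond order in the IAO basis, by charge the IAO charge.

The place to start is the beginning of the stretch, with attention on the separation between C1 and C3 and on the two bonds that are drawn as single bonds in the reactant. In the calculation, 1% into the stretch of the path in which the bonds change, the electronic energy at B3LYP-D3(BJ)/def2-SVP in the gas phase stands at 27.3 kcal/mol above the minimum at the reactant end of the path; C1-C3 is 2.53 Å long (bond order 0.01), C9-C3 is 1.54 Å long (0.92), C1-C7 is 1.72 Å long (0.86).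

What to look at next is the top of the path. The computed path passes over a barrier in electronic energy above the minimum at the reactant end of the path at B3LYP-D3(BJ)/def2-SVP in the gas phase that comes to 81.9 kcal/mol. On the same geometries, the second method yields a barrier in electronic energy above the minimum at the reactant end of the path at ωB97M-V/def2-TZVP//B3LYP-D3(BJ)/def2-SVP in the gas phase that comes to 83.7 kcal/mol. As for its position, the transition state lies at 53% of the stretch of the path in which the bonds change.

Beyond the top, the same three distances are worth reading again, now with the question of which atoms still hold the migrating aldehyde carbon C3 and what is left of the link between the methylene carbon and the ketone carbon. On this side of the path, 74% into the stretch of the path in which the bonds change, the electronic energy at B3LYP-D3(BJ)/def2-SVP in the gas phase stands at 65.7 kcal/mol above the minimum at the reactant end of the path; C1-C3 is 1.71 Å long (bond order 0.84), C9-C3 is 1.90 Å long (0.38), C1-C7 is 2.52 Å long (0.03).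

The remaining question concerns the sequence of the two bonds that are lost, one on each side of the four-membered arrangement. According to the computed bond orders, along the path C1-C7 changes before C9-C3.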